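`C1C[C@H:3]2N1[C@H:6]2[CH:11]=[O:2]>>C1C[C+:3]2N1[C@H:6]2[CH-:11][OH:2]` is the first reaction and `C[C:13](C[CH:4](N)[CH:10]=[CH2:1])=[O:7]>>C[C:13]1([OH:7])C[CH:4]1N.[CH:1]#[CH:10]` is the second reaction. They share no molecule. What goes in, and what changes, in each of them?

What is the molecule that enters the first reaction? It is `C1C[C@H:3]2N1[C@H:6]2[CH:11]=[O:2]`, a single molecule built from two small rings that share an edge. One ring has three members, a nitrogen and two carbons. The other ring has four members: the same nitrogen, one of those two carbons, and two methylene groups. The shared edge runs from the nitrogen to C3, and C3 carries H3. The remaining carbon of the three-membered ring is C6. C6 bears an aldehyde group, made of the carbon C11 and its doubly bonded oxygen O2.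

Which bonds change in it? One hydrogen moves. C3-H3 breaks and O2-H3 forms: H3 leaves the carbon at the ring fusion and sits on the former aldehyde oxygen in the product. O2-C11 drops to a single bond. Both rings are still drawn in `C1C[C+:3]2N1[C@H:6]2[CH-:11][OH:2]`, with every ring atom in its old place. What is there at the end that was not there at the start? A hydroxyl group on C11, a formal positive charge on C3, and a formal negative charge on C11, with C6 standing between the two charged carbons.

How high is the barrier of this hydrogen shift, and in which kind of energy?

Each barrier is counted from the minimum at the reactant end of the path; all stand at ωB97M-V/def2-TZVP on geometries from B3LYP-D3(BJ)/def2-SVP in the gas phase. Zero-point and thermal terms come from the frequencies at B3LYP-D3(BJ)/def2-SVP, at 298.15 K. For the first reaction, in kcal/mol: 98.8 in electronic energy, 94.8 with zero-point energy, 94.6 as an enthalpy, 95.4 as a free energy (harmonic, 1 atm), 95.3 as a free energy (low modes after Grimme, 1 M).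

What enters the second reaction? `C[C:13](C[CH:4](N)[CH:10]=[CH2:1])=[O:7]` is an open chain. At one end stands a methyl ketone: C13 carries a methyl group and the doubly bonded oxygen O7. A methylene group links C13 to C4. C4 bears a primary amino group and a vinyl group, in which C10 is doubly bonded to C1. H1 is one of the hydrogens on the terminal carbon C1.

Which bonds change here? Two bonds form and two break. C4-C13 forms and closes a ring. O7-H1 forms. C4-C10 breaks, and C1-H1 breaks. C13-O7 drops to a single bond. The two vinyl carbons, drawn with a double bond in the reactant, share a triple bond in the product. At the transition state the reacting atoms form a ring of six atoms: C13, O7, H1, C1, C10 and C4.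

What is there at the end? Two molecules. `C[C:13]1([OH:7])C[CH:4]1N` is a ring of three carbons, in which C13 holds the methyl group and a new hydroxyl group and C4 keeps its amino group. `[CH:1]#[CH:10]` is ethyne, made of C1 and C10. Neither product is drawn with a formal charge.

The second reaction's barrier in kcal/mol: electronic energy 99.0; with zero-point energy 93.4; enthalpy 93.2; free energy (harmonic, 1 atm) 94.5; free energy (low modes after Grimme, 1 M) 94.1.

Where do the two stand side by side? Counted by molecules and by hydrogen, the second reaction turns one molecule into two, the first reaction one into one; in both a hydrogen is among the atoms whose bonds form or break. The drawings show further likenesses. Each starting molecule holds a carbonyl group and a nitrogen. In each, a hydrogen goes from a carbon to the carbonyl oxygen, the carbonyl bond is drawn single at the end, and a hydroxyl group appears. The drawings also show much that is unlike. One starting molecule is bicyclic and keeps its whole skeleton, and its product carries two formal charges. The other is a chain that closes a ring, gives up a two-carbon fragment, and ends in neutral molecules.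

What does zero-point energy do to each barrier? In the calculation, adding zero-point energy moves the second reaction's barrier by -5.6 kcal/mol and the first reaction's by -4.0 kcal/mol: the second reaction's step is the lower by 1.6 kcal/mol.

And the step from enthalpy to free energy? Going from enthalpy to free energy (harmonic, 1 atm) moves the first reaction's barrier by +0.8 kcal/mol and the second's by +1.3 kcal/mol: about the same step in both.

Where do the two zero-point steps stand among other computed reactions of their own sort? -4.0 kcal/mol is the first reaction's zero-point step; the 5,363 computed reactions in which one molecule stays one have a median of -2.2 kcal/mol, with the first tenth at -3.9 kcal/mol and the last at -0.9 kcal/mol: it lies below the first. The second reaction's zero-point step, -5.6 kcal/mol, lies between the first and the last tenth of the 1,588 computed reactions in which one molecule ends as more: median -4.2 kcal/mol, first and last tenth -6.1 kcal/mol and -2.3 kcal/mol.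

What does the change of standard state do? A move of the standard state from 1 atm to 1 M changes neither free-energy barrier: one species goes in and one saddle point comes out in each reaction.

In which order do the two barriers come out? The computed result is that in electronic energy the two barriers lie within 1.0 kcal/mol of each other; in free energy (low modes after Grimme, 1 M) the first reaction's is the higher by 1.2 kcal/mol.

How common is this pairing of zero-point steps? As in 73 of 100 pairs of this kind, the reaction whose molecule ends as more has the lower zero-point step.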